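We stand at the reactant end of the path, with every bond as the drawing has it, and we write the whole step on the board: `C[Se@:9](=[O:3])[CH2:6][CH2:7]CC#N>>C[Se:9][OH:3].N#CC[CH:7]=[CH2:6]`. On the left is a single molecule, `C[Se@:9](=[O:3])[CH2:6][CH2:7]CC#N`. Let us read it outward from the selenium. Se9 carries a methyl group, is double-bonded to O3 and is singly bonded to C6. C6 is a methylene carbon joined to C7, and C7 carries H7 and a methylene group that ends in the cyano group. On the right are two molecules, `C[Se:9][OH:3]` and `[CH2:6]=[CH:7]CC#N`. The selenium fragment keeps Se9, its methyl group and O3, and the former H7 is now bonded to O3. The other molecule keeps C6, C7 and the cyano arm.

The step drawn here, read from left to right, is a selenoxide syn elimination.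

What must change can be read straight off the drawing. One bond forms, H7-O3, and two break, H7-C7 and C6-Se9. C7-C6 rises to a double bond, and Se9-O3 drops to a single bond. So H7 passes from C7 to O3, and C6 parts from Se9, in the same step. Those are the bonds we want to watch, and we need two conventions for the walk along the path.

Energies are given in electronic energy at B3LYP-D3(BJ)/def2-SVP in the gas phase, unless something else is named, and a barrier is counted from the minimum at the reactant end of the path. The bond orders are of Wiberg's kind, in the IAO basis and the charges are IAO charges.

Take H7 with its two partners C7 and O3, and Se9 with C6: at 3% of the stretch of the path in which the bonds change the electronic energy at B3LYP-D3(BJ)/def2-SVP in the gas phase is 5.3 kcal/mol above the minimum at the reactant end of the path, with H7-O3 at 1.99 Å (bond order 0.06), H7-C7 at 1.11 Å (0.88), C6-Se9 at 2.09 Å (0.81).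

Where does the transition state lie? The transition state comes at 43% of the stretch of the path in which the bonds change. How high does it stand? In the calculation the climb comes out as a 19.9 kcal/mol barrier in electronic energy above the minimum at the reactant end of the path at B3LYP-D3(BJ)/def2-SVP in the gas phase. Beside it stands a 27.2 kcal/mol barrier in electronic energy above the minimum at the reactant end of the path at ωB97M-V/def2-TZVP//B3LYP-D3(BJ)/def2-SVP in the gas phase. How far have the bond changes come at that saddle point? Judged by how far the bond changes have come at the transition state, 48% on average (under 40% early, over 60% late), the transition state is central; the per cent of the stretch says where it lies on the way, which is another measure.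

Now we turn to the course of the bonds themselves. Along the path the bonds change in one stage. Do H7-C7 and H7-O3 change together or one after the other? Along the path H7-C7 and H7-O3 change together. And at the transition state, which of these two has come further? H7-C7 and H7-O3 are about equally far along at the transition state. Where does C6-Se9 reach the midpoint of its change? C6-Se9 reaches half of its change at 46% of the stretch of the path in which the bonds change.

Then we return to H7 and Se9, with the same partners: at 98% of the stretch of the path in which the bonds change the electronic energy at B3LYP-D3(BJ)/def2-SVP in the gas phase is 3.8 kcal/mol above the minimum at the reactant end of the path, with H7-O3 at 0.98 Å (bond order 0.81), H7-C7 at 1.98 Å (0.06), C6-Se9 at 2.97 Å (0.08).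

At 98% of that stretch the path is not yet at its end: the energy there lies 6.2 kcal/mol above the minimum at the product end of the path. The calculation gives a reaction energy of -2.4 kcal/mol in electronic energy between the minima at the two ends of the path at B3LYP-D3(BJ)/def2-SVP in the gas phase.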